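Look first at what is drawn. Both members are four-membered rings in which two carbons and two oxygens alternate. The hydroxy member is `O[CH:4]1[O:2][CH2:3][O:5]1`, the hydrogen member is `[O:5]1[CH2:4][O:2][CH2:3]1`. What has been changed? Only the group on C4, an atom that gives up a ring bond in this step. In each member C4-O5 breaks and C3-O2 breaks, and the ring falls into two carbonyl fragments. You can read the whole event for the hydroxy member in `O[CH:4]1[O:2][CH2:3][O:5]1>>O[CH:4]=[O:2].[O:5]=[CH2:3]`, where C4 leaves as part of `O=CO` and C3 as part of `C=O`. The hydrogen member gives two molecules of `C=O`.

What would you say from the structures alone? The forecaster reasoned that a lone pair of the hydroxy oxygen would weaken the neighbouring ring bond at C4 already in the starting ring. It reasoned that C4 would take on cationic character as that bond stretched, and that a hydroxy group should steady such a carbon where a hydrogen would offer nothing. The forecaster thought that the conjugation of the acid fragment would be partly felt at the saddle point too. The forecaster expected the hydroxy member to have the clearly lower barrier, with a gap that it guessed at several units of energy.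

Before any energy, the convention: the level is ωB97M-V/def2-TZVP//B3LYP-D3(BJ)/def2-SVP in the gas phase and the energies are given in electronic energy, unless something else is named; a barrier is counted from the minimum at the reactant end of the path. On the ordering of the two members, the blind forecast that the hydroxy member would have the lower barrier holds: the barrier in electronic energy above the minimum at the reactant end of the path at ωB97M-V/def2-TZVP//B3LYP-D3(BJ)/def2-SVP in the gas phase for the hydroxy member, 31.2 kcal/mol, is lower than that for the hydrogen member, 42.8 kcal/mol. From one member to the other, the barrier in electronic energy above the minimum at the reactant end of the path at ωB97M-V/def2-TZVP//B3LYP-D3(BJ)/def2-SVP in the gas phase of the hydroxy member lies 11.6 kcal/mol below that of the hydrogen member. As for the size of that gap, the blind forecast of 6.0 kcal/mol for the gap by which the hydroxy member would lie below the other, both barriers taken in electronic energy above the minimum at the reactant end of the path at ωB97M-V/def2-TZVP//B3LYP-D3(BJ)/def2-SVP in the gas phase, came out 5.6 kcal/mol too small.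

Now walk with me into the two transition states, where the reacting atoms form a ring of four atoms. The group stands on C4. Which bond do you ask about at once? C4-O5. In the optimised structures, C4-O5 at the transition state of the hydrogen member, 1.85 Å, is shorter than that bond at the transition state of the hydroxy member, 1.94 Å. Across the ring, C3-O2 at the transition state of the hydroxy member, 1.72 Å, is shorter than that bond at the transition state of the hydrogen member, 1.85 Å. Within the hydrogen member, C4-O5 at the transition state of the hydrogen member, 1.85 Å, and C3-O2, 1.85 Å, are about the same.

How far has each bond changed? A word on the measure: by bond order is meant the Wiberg bond order in the IAO basis, at B3LYP-D3(BJ)/def2-SVP. For the bond at the substituted carbon, the share of its change in bond order that C4-O5 has made at the transition state of the hydroxy member, 65%, is larger than that at the transition state of the hydrogen member, 53%. For its partner, the share of its change in bond order that C3-O2 has made at the transition state of the hydrogen member, 53%, is larger than that at the transition state of the hydroxy member, 45%. On position along the path, the transition state is central in both members.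

Where does each step end? The calculation finds that the reaction energy in electronic energy between the minima at the two ends of the path at ωB97M-V/def2-TZVP//B3LYP-D3(BJ)/def2-SVP in the gas phase for the hydrogen member, -0.6 kcal/mol, is higher than that for the hydroxy member, -10.3 kcal/mol.

And the C4-O5 distance at the transition state, how does it go with the barrier here? In this pair the lower barrier in electronic energy above the minimum at the reactant end of the path at ωB97M-V/def2-TZVP//B3LYP-D3(BJ)/def2-SVP in the gas phase goes with the longer C4-O5 distance at the transition state.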